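In `CC(=O)[C:1]#[N+:7][S-:6]` an acetyl group sits on C1, and C1 is triply bonded to N7, which carries the terminal sulfur S6; N7 bears a formal positive charge and S6 a formal negative one. In `C[C:8](C)=[N:2]C1CC1` two methyl groups sit on C8, which is double-bonded to N2, and N2 bears a cyclopropyl group. The step as drawn is `CC(=O)[C:1]#[N+:7][S-:6].C[C:8](C)=[N:2]C1CC1>>CC(=O)[C:1]1=[N:7][S:6][N:2](C2CC2)[C:8]1(C)C`. Two bonds form: C1-C8 joins the two carbon atoms, and S6-N2 joins the sulfur to the imine nitrogen. C8-N2 drops to a single bond, and C1-N7, triple on the left, is drawn double on the right. A five-membered ring of C1, N7, S6, N2 and C8 closes, and the product as drawn carries no formal charges. The acetyl group stays on C1, the two methyl groups stay on C8, and N2 now has three single bonds, to the cyclopropyl group, to C8 and to S6. As drawn, from left to right, this step is a 1,3-dipolar cycloaddition of a nitrile sulfide to an imine. This way round is one of two ways in which these two partners could add; calculation alone does not settle which way such partners take in an experiment.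

The saddle point of this step and the minima on both sides were optimised at B3LYP-D3(BJ)/def2-SVP; every other level here is a single point on those geometries. How high is the barrier at the level of the geometry? What does each single point give for the same saddle point? What follows is electronic energy at B3LYP-D3(BJ)/def2-SVP in the gas phase, with each barrier counted from the separated molecules, wherever nothing else is named. For the ring closure on these structures, the calculation finds a barrier that comes to 10.4 kcal/mol above the separated molecules, in electronic energy at B3LYP-D3(BJ)/def2-SVP in the gas phase. Keeping the functional and taking the next basis set, a first single point yields a barrier that comes to 14.0 kcal/mol above the separated molecules, in electronic energy at B3LYP-D3(BJ)/def2-TZVP//B3LYP-D3(BJ)/def2-SVP in the gas phase. A second single point, with another functional and another basis set, yields a barrier that comes to 16.3 kcal/mol above the separated molecules, in electronic energy at M06-2X/6-311+G(d,p)//B3LYP-D3(BJ)/def2-SVP in the gas phase.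

What reaction energy goes with each level? The closed ring comes with a -31.3 kcal/mol reaction energy between the separate, relaxed molecules of the two sides, in electronic energy at B3LYP-D3(BJ)/def2-SVP in the gas phase. The first single point assigns a -28.4 kcal/mol reaction energy between the separate, relaxed molecules of the two sides, in electronic energy at B3LYP-D3(BJ)/def2-TZVP//B3LYP-D3(BJ)/def2-SVP in the gas phase. The second assigns a -36.4 kcal/mol reaction energy between the separate, relaxed molecules of the two sides, in electronic energy at M06-2X/6-311+G(d,p)//B3LYP-D3(BJ)/def2-SVP in the gas phase.

How far does each single-point barrier stand from the one at the level of the geometry? For the first single point, from B3LYP-D3(BJ)/def2-SVP to B3LYP-D3(BJ)/def2-TZVP//B3LYP-D3(BJ)/def2-SVP the barrier, counted from the separated molecules, rises by 3.6 kcal/mol; both barriers are in electronic energy in the gas phase. For the second, from B3LYP-D3(BJ)/def2-SVP to M06-2X/6-311+G(d,p)//B3LYP-D3(BJ)/def2-SVP the barrier, counted from the separated molecules, rises by 5.9 kcal/mol; both barriers are in electronic energy in the gas phase.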